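A: Look at `C=[C:7]=[C:1](C)[C:3](C)(O)[C:5](C)=O>>C=[C:7]([C:5](C)=O)/[C:1](C)=[C:3](/C)O`. The forecaster thought at once of an acyl group shifting across an allylic array. C5 would leave C3 for C7, with C1 in between.

B: Read the drawing for me. What is attached where?

A: C3 carries a methyl group, the hydroxyl group and the acetyl carbon C5. C1 is joined to C3 and carries a methyl group. C7 is the middle carbon of the allene, double-bonded to C1 and to a terminal methylene. Going to the product, the C5-C7 bond forms and C3-C5 breaks. C3-C1 rises to a double bond and C1-C7 drops to a single bond.

B: How did the forecaster picture the passage of C5?

A: The forecaster pictured a bridged structure with C5 partly bonded to both ends. It reasoned that the carbonyl pi system would let the migrating carbon bridge the two termini in one move.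

B: And the height of the climb?

A: The forecaster argued that the substituents should all push the same way. The hydroxyl and methyl groups on C3 should ease the loosening of C3-C5, and the carbonyl oxygen should take up the negative character of the departing acyl fragment. Turning the cumulated allene into a conjugated diene-enol system should release energy, and that pull should lower the barrier.

B: Was anything weighed against that?

A: It reasoned that a full carbon-carbon single bond must break with only partial compensation from the forming bond, so that cost would weigh against the substituents.

B: And the transition state itself?

A: The forecaster expected the breaking bond to be somewhat shorter than the forming one. It concluded that the transition state would be central.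

B: Now the calculation. Which conventions apply?

A: For the energies, the level is ωB97M-V/def2-TZVP//B3LYP-D3(BJ)/def2-SVP in the gas phase and the energies are given in electronic energy, unless something else is named; a barrier is counted from the minimum at the reactant end of the path. For the electronic description, charges are IAO charges and bond orders are Wiberg bond orders in the IAO basis, at B3LYP-D3(BJ)/def2-SVP.

B: How high is the climb?

A: The calculation arrives at a barrier in electronic energy above the minimum at the reactant end of the path at ωB97M-V/def2-TZVP//B3LYP-D3(BJ)/def2-SVP in the gas phase that comes to 62.4 kcal/mol. The blind forecast of 34.0 kcal/mol for the barrier in electronic energy above the minimum at the reactant end of the path at ωB97M-V/def2-TZVP//B3LYP-D3(BJ)/def2-SVP in the gas phase lies 28.4 kcal/mol under the calculated value.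

B: And the other end of the path?

A: The step comes with a reaction energy of -13.6 kcal/mol in electronic energy between the minima at the two ends of the path at ωB97M-V/def2-TZVP//B3LYP-D3(BJ)/def2-SVP in the gas phase.

B: What does the saddle point look like?

A: The optimised structure has a single imaginary frequency of 911i cm-1, and the reacting atoms form a ring of four atoms. Of the stretching of the two forming and breaking bonds in the imaginary mode, C5-C7 makes up 54%.

B: Take the breaking bond.

A: The computed path has a C3-C5 distance of 1.55 Å at the reactant end of the path and a C3-C5 distance of 1.81 Å at the transition state. The forecast of 2.05 Å for C3-C5 is 0.24 Å longer than the calculated value.

B: And its partner?

A: The path ends with a C5-C7 distance of 1.50 Å at the product end of the path, and the saddle point has a C5-C7 distance of 1.76 Å at the transition state. The forecast of 2.20 Å for C5-C7 is 0.44 Å longer than the calculated value.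

B: How far has each bond come?

A: The saddle point shows a bond order of 0.61 for C5-C7 and a bond order of 0.61 for C3-C5. The allene side of the array stands at a bond order of 1.08 for C3-C1 and a bond order of 1.30 for C1-C7. C5-C7 has covered 58% of the way to its product bond order, while C3-C5 has covered 35% of the way to its product bond order. On average the two forming and breaking bonds stand at 46% of their change in bond order. The blind forecast that the transition state would be central holds: this is a central transition state.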